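In the reaction `COc1ccccc1[C:6]#[N+:5][CH-:3][C:4](C)=[CH2:2]>>COc1ccccc1[C:6]1=[N:5][CH:3]=[C:4](C)[CH2:2]1`, an aryl ring with a methoxy group ortho to the point of attachment sits on C6, a methyl group sits on C4, C3 bears one hydrogen and C2 bears two.

The step drawn here, read from left to right, is a 1,5-electrocyclisation of a C-vinyl nitrile ylide.

The reactant holds a chain of five heavy atoms. C6 is triply bonded to N5, which bears the formal positive charge; N5 is singly bonded to C3, which bears the formal negative charge; C3 is singly bonded to C4, and C4 is doubly bonded to the methylene end C2. The two ends of this chain are joined as C6-C2 forms. C3-C4 rises to a double bond, C4-C2 drops to a single bond, and the triple bond C6-N5 becomes a double bond. New in the product is a five-membered ring that carries no formal charges, in which C6 bears the aryl ring, C2 two hydrogens, C3 one hydrogen and C4 the methyl group.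

The geometries come from B3LYP-D3(BJ)/def2-SVP; the barriers, electronic energies in the gas phase, count from the reactant at its lowest located minimum. This step's barrier is 15.4 kcal/mol at M06-2X/def2-TZVP and 12.5 kcal/mol at ωB97M-V/def2-TZVP: it moves by -2.9 kcal/mol. Among the 73 steps of its class computed alike the median move is -2.8 kcal/mol; between -3.2 kcal/mol and -2.6 kcal/mol lie eight of ten: this step lies inside that span. What to allow for on a next step of this class computed alike: 0.4 kcal/mol around the barrier at M06-2X/def2-TZVP with the class's median added, as in eight of ten or more of these steps. This step's own barriers, 15.4 kcal/mol at M06-2X/def2-TZVP and 12.5 kcal/mol at ωB97M-V/def2-TZVP, differ by 2.9 kcal/mol; once the median is added the distance is 0.1 kcal/mol (the sum: 12.6 kcal/mol): within the allowance. This step is one of the 73 steps counted.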